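Student: how far does the barrier of this step depend on the level at which it is quoted?

Tutor: Let us look at the molecule before any energy. The reactant is `CCC[C@H](C)ON`, with labels `C[CH2:2]C[C@H:1](C)[O:8]N`. C1 is a stereocentre that carries a methyl group, a hydrogen and the oxygen O8, and O8 in turn bears an amino group. One methylene group separates C1 from C2. C2 is itself a methylene carbon with a methyl group on it, and H2 is one of its hydrogens.

The products are `C[C@@H:2]1C[C@@H:1]1C` and `N[OH:8]`. Reading from one side to the other, C1-O8 breaks and C2-H2 breaks, while C1-C2 forms and O8-H2 forms. C1 and C2 are already linked through the methylene carbon between them, so the new carbon-carbon bond closes a three-membered ring that carries two methyl groups. The oxygen leaves with its amino group and with H2. At the saddle point the reacting atoms C1, C2, H2 and O8 form a ring of four atoms.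

The saddle point and the minima on both sides of it were optimised at B3LYP-D3(BJ)/def2-SVP in the gas phase; every other level is a single point on those structures. Two questions are open. What does leaving out the dispersion term do to the barrier? What does going to the other level do to it?

A convention comes before the energies: unless something else is named, an energy here is an electronic energy at B3LYP-D3(BJ)/def2-SVP in the gas phase, and a barrier is counted from the minimum at the reactant end of the path.

On the dispersion term, at B3LYP-D3(BJ)/def2-SVP, in electronic energy, the D3(BJ) dispersion term moves the barrier, counted from the minimum at the reactant end of the path, by 0.5 kcal/mol, which counts as about the same. For the other level, the calculation finds that going from B3LYP-D3(BJ)/def2-SVP to M06-2X/def2-TZVP//B3LYP-D3(BJ)/def2-SVP, in electronic energy in the gas phase, raises the barrier, counted from the minimum at the reactant end of the path, by 7.5 kcal/mol.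

How high, then, is the barrier at each level? In the computed results, keeping the structures of the saddle point and of the minima on both sides as B3LYP-D3(BJ)/def2-SVP gave them, the barrier in electronic energy above the minimum at the reactant end of the path in the gas phase is 84.0 kcal/mol at B3LYP-D3(BJ)/def2-SVP, 84.5 kcal/mol at B3LYP/def2-SVP and 91.5 kcal/mol at M06-2X/def2-TZVP.

There remains the energy difference between the two ends of the path. The geometry's own level gives a reaction energy of 19.2 kcal/mol in electronic energy between the minima at the two ends of the path at B3LYP-D3(BJ)/def2-SVP in the gas phase. With the dispersion term left out there is a reaction energy of 17.7 kcal/mol in electronic energy between the minima at the two ends of the path at B3LYP/def2-SVP//B3LYP-D3(BJ)/def2-SVP in the gas phase. The last single points yield a reaction energy of 15.4 kcal/mol in electronic energy between the minima at the two ends of the path at M06-2X/def2-TZVP//B3LYP-D3(BJ)/def2-SVP in the gas phase.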